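We start with what the forecaster has in front of it: the structures and the list of bonds that change. It sees none of the computed numbers, and so we keep them off the board for now. Here is the step as drawn: `COC(=O)/C(C)=C/[C@H](C)C[C@@H](C)C[C@:6](C)([CH2:9][C@@H](C)O)[O:8][C:5](C)=[O:3]>>COC(=O)/C(C)=C/[C@H](C)C[C@@H](C)C/[C:6](C)=[CH:9]/[C@@H](C)O.C[C:5](=[O:8])[OH:3]`.

Read left to right, the step is a loss of acetic acid from an acetate.

Let us read the left side atom by atom. C6 carries a methyl group, a carbon of the long chain, C9 and the oxygen O8. O8 is bonded to C5, and C5 carries the carbonyl oxygen O3. H9 is bonded to C9. On the right side, O3-H9 forms, C6-O8 breaks and C9-H9 breaks. That leaves a double bond between C6 and C9, while C5-O3 goes from double to single and C5-O8 from single to double, with acetic acid as the second product. The ester group at the far end of the chain carries none of these bonds.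

Now the reasoning from the structures alone. The forecaster reasoned that the carbon-oxygen cleavage would run ahead of the proton transfer. The forecaster pictured a transition state like a tight ion pair, with an acetate-like fragment and positive charge on C6. The forecaster reasoned that a tertiary C6 would stabilise that charge well. It expected the barrier to lie well below that of a primary or a secondary acetate. The neighbouring hydroxyl-bearing carbon was thought to acidify H9 slightly and mildly disfavour the charge on C6. The forecaster expected these effects, and a possible contact between the hydroxyl group and the acetate carbonyl, nearly to cancel. The forecaster reasoned that the loss of rotors would be offset by the loosening of the breaking bond, so the free energy barrier should stand close to the enthalpy barrier. C6-O8 should be very stretched at the transition state. C9-H9 should be only moderately elongated, since the proton transfer would come second.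

Before any energy goes on the board, we need the convention: counting starts at the minimum on the reactant side, with gas-phase free energy (low modes after Grimme, at 298 K and 1 atm). Energies and coordinates rest on a neural network potential, OrbMol v2. The potential imitates ωB97M-V in def2-TZVPD. A small network taught on like steps at the potential's target DFT level adjusted the electronic energies and left the geometries unchanged.

How high is this step? The computation finds a 32.5 kcal/mol barrier. The blind guess of 38.0 kcal/mol for the barrier came out 5.5 kcal/mol too high. One starting conformer underlies the barrier.

For the balance of the step we write down a -1.3 kcal/mol reaction energy between the minima at either end, with the products still together as one complex.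

Now the bonds themselves. Wiberg bond orders come from GFN2-xTB. Let us read the saddle point one bond at a time.

For the forming bond we write an O3-H9 distance of 1.50 Å in the transition state and an O3-H9 bond order of 0.22. The acid itself has O3-H9 measuring 0.98 Å at the product end.

Within the acetate unit we read a C5-O3 bond order of 1.44 in the transition structure and an O8-C5 bond order of 1.50. Between the two carbons of the new double bond stands a C6-C9 bond order of 1.30.

The breaking bond at C6 comes next, with a C6-O8 bond order of 0.19. We set a C6-O8 distance of 1.48 Å at the reactant end beside C6-O8 at 2.25 Å at the saddle. The guess of 2.30 Å for C6-O8 turned out 0.05 Å too long.

That leaves the bond between C9 and H9, with a C9-H9 bond order of 0.60. On the board we put a C9-H9 distance of 1.09 Å in the path's first minimum next to a C9-H9 distance of 1.21 Å at the saddle point. The forecast of 1.27 Å for C9-H9 turned out 0.06 Å too long. The correction enters the electronic energy only, and the thermal terms are the potential's own.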